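What sits on the reacting atoms, as drawn in the bicyclic lactone `COC(=O)[C@:9]12C[C@H](C(F)(F)C(F)(F)F)[C@H:8]([CH:3]=[CH:6]1)[O:5][C:4]2=O`: C9 is a quaternary carbon, and it carries a methyl ester group beside its three ring bonds, which go to C4, to C6 and to an unlabelled methylene carbon. C8 carries one hydrogen and has three ring neighbours: O5, C3 and an unlabelled ring carbon. That unlabelled carbon bears a pentafluoroethyl group and one hydrogen, and it is joined to the methylene carbon, so the pentafluoroethyl group stands next to C8 and the methylene stands next to C9. C4 is the lactone carbonyl carbon: it holds its carbonyl oxygen, O5 and C9. C3 and C6 are the two alkene carbons, each with one hydrogen; C6 is attached to C9 and C3 to C8.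

Worth keeping the skeleton straight. Three bridges run between C9 and C8: the methylene carbon with the carbon bearing the pentafluoroethyl group, then C6 with C3, then C4 with O5. Any two of the three bridges close a six-membered ring.

The whole step reads `COC(=O)[C@:9]12C[C@H](C(F)(F)C(F)(F)F)[C@H:8]([CH:3]=[CH:6]1)[O:5][C:4]2=O>>COC(=O)[C:9]1=[CH:6][CH:3]=[CH:8][C@@H](C(F)(F)C(F)(F)F)C1.O=[C:4]=[O:5]`. The products are the cyclohexadiene `COC(=O)C1=CC=C[C@@H](C(F)(F)C(F)(F)F)C1` and carbon dioxide `O=C=O`.

As drawn, from left to right, this step is a retro-Diels-Alder loss of carbon dioxide from the bicyclic adduct of a 2-pyrone and an alkene.

Now the bonds. Two bonds break: C9-C4 and C8-O5. C4 and O5 leave as carbon dioxide, taking the carbonyl oxygen with them, and O5-C4 rises to a double bond. In the remaining carbocycle, C9-C6 rises to a double bond, C3-C8 rises to a double bond, and C6-C3 drops to a single bond. The methyl ester group stays on C9, and the pentafluoroethyl group stays on its own carbon, with the methylene carbon between that carbon and C9. C9 and C8 are stereocentres in the bicycle and alkene carbons in the diene, while the carbon bearing the pentafluoroethyl group stays a stereocentre.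

Counted from the minimum at the reactant end of the path, the energies are electronic, at B3LYP-D3(BJ)/def2-SVP in the gas phase; how far a bond has come is measured by the share made of its change in Wiberg bond order from end to end of the path.

29.7 kcal/mol is the barrier, -14.7 kcal/mol the reaction energy.

The saddle point in numbers: C9-C4 1.84 Å (bond order 0.54) and C8-O5 2.11 Å (bond order 0.30).

There the two breaking bonds have come 54% of their way on the mean; in its class, 246 steps computed alike, the median is 54% and eight of ten lie between 53% and 55%: this step lies at that median.

These steps split at their median reaction energy, -9.5 kcal/mol: the more downhill half has its saddle points at a median of 54%, the other half at 54%: within a point of each other: in this class the two halves do not part; this step is of the more downhill half.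

Three classes, computed alike and ordered by their median reaction energies, each with that median and, behind it, the median of how far the bonds have come at its saddle points: 80 steps of the kind an oxidation of a sulfide or thiophene at sulfur by a peracid: -41.9 kcal/mol, 26%; this step's own class, 246 steps: -9.5 kcal/mol, 54%; 125 steps of the kind a retro-Diels-Alder loss of an alkene from a bicyclooctadiene to an arene: -4.9 kcal/mol, 51%.

Over the steps of this step's class the bond in C9-C4's place is the further along at the saddle point in 0 of every 100, the one in C8-O5's place in 100; in 0 the two are level or no call can be made; in this step C8-O5 is the further along.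

Within one point of the median of this step's class: there lie eight of ten or more of its steps, and so much a next step of the class has to allow for. At the more reliable ωB97M-V/def2-TZVP the median reaction energy for the oxidation of a sulfide or thiophene at sulfur by a peracid would be about -52 kcal/mol in place of -41.9 kcal/mol.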